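What do the drawn structures show before any energy is asked for? The first molecule, `C[C:3]#[N+:1][O-:2]`, is a chain of three reacting atoms: C3 carries a methyl group and is joined to N1, which bears the formal positive charge, and N1 is joined to O2, which bears the negative one. The second molecule, `COC[C:8](C(=O)OC)=[CH2:7]`, has a double bond between C8 and C7. C7 is a plain methylene end. C8 carries a methyl ester group and a methoxymethyl arm. In the product `COC[C@:8]1(C(=O)OC)[C:3](C)=[N:1][O:2][CH2:7]1` two new bonds are drawn, C3-C8 forms and O2-C7 forms, and C8 ends up with four carbon neighbours.

What would one think of this without a calculation? The forecaster reasoned that both new bonds close in a single transition state. It reasoned that joining C3 to the substituted carbon C8 should be the less favourable pairing for this alkene. The forecaster thought that the methyl group on C3 would press against the ester and the methoxymethyl arm as the bonds close. It therefore expected a barrier above that of a plain addition of this kind. For the reaction energy, the forecaster argued that trading pi bonds for sigma bonds should release much energy, and that the new quaternary centre and the ring would take a small part of it back.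

Before a number means anything, one has to know what is being counted. Here barriers are counted from the separated molecules; unless something else is named they are given in electronic energy, in the gas phase, at ωB97M-V/def2-TZVP//B3LYP-D3(BJ)/def2-SVP. How high is the saddle point, with its ring of five reacting atoms? The calculation finds an 11.6 kcal/mol barrier in electronic energy above the separated molecules at ωB97M-V/def2-TZVP//B3LYP-D3(BJ)/def2-SVP in the gas phase. The blind forecast of 14.5 kcal/mol for the barrier in electronic energy above the separated molecules at ωB97M-V/def2-TZVP//B3LYP-D3(BJ)/def2-SVP in the gas phase was 2.9 kcal/mol too high. On the energy of the whole step, the blind forecast of -43.0 kcal/mol for the reaction energy in electronic energy between the separate, relaxed molecules of the two sides at ωB97M-V/def2-TZVP//B3LYP-D3(BJ)/def2-SVP in the gas phase was 3.2 kcal/mol too high.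

Does that barrier stand when only the level is exchanged? With the geometries fixed, keeping the structures of the saddle point and of the minima on both sides as B3LYP-D3(BJ)/def2-SVP gave them, the barrier in electronic energy above the separated molecules in the gas phase is 6.6 kcal/mol at B3LYP-D3(BJ)/def2-SVP, 5.1 kcal/mol at B3LYP-D3(BJ)/6-31G(d), 15.1 kcal/mol at ωB97X-D/def2-TZVP and 11.6 kcal/mol at ωB97M-V/def2-TZVP. Against the geometry's own level, going from B3LYP-D3(BJ)/def2-SVP to B3LYP-D3(BJ)/6-31G(d)//B3LYP-D3(BJ)/def2-SVP, in electronic energy in the gas phase, lowers the barrier, counted from the separated molecules, by 1.5 kcal/mol. In the other direction, going from B3LYP-D3(BJ)/def2-SVP to ωB97X-D/def2-TZVP//B3LYP-D3(BJ)/def2-SVP, in electronic energy in the gas phase, raises the barrier, counted from the separated molecules, by 8.5 kcal/mol.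

What does a surrounding medium do to the same saddle point? For toluene, going from the gas phase to a conductor-like polarizable continuum model of toluene at B3LYP-D3(BJ)/def2-SVP, in electronic energy, raises the barrier, counted from the separated molecules, by 1.7 kcal/mol. With the second model of that solvent, going from the gas phase to the SMD (solvation model based on density) continuum model of toluene at B3LYP-D3(BJ)/def2-SVP, in electronic energy, raises the barrier, counted from the separated molecules, by 2.6 kcal/mol. For acetonitrile, going from the gas phase to a conductor-like polarizable continuum model of acetonitrile at B3LYP-D3(BJ)/def2-SVP, in electronic energy, raises the barrier, counted from the separated molecules, by 3.2 kcal/mol, and going from the gas phase to the SMD (solvation model based on density) continuum model of acetonitrile at B3LYP-D3(BJ)/def2-SVP, in electronic energy, raises the barrier, counted from the separated molecules, by 3.1 kcal/mol.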